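A student asks: of the four ways this azomethine ylide can add to this alkene, how high is each barrier and which is the smallest?

Start with the drawings. The ylide is `C/[N+:7]([CH2-:9])=[CH:4]/[C:2](C)=O`. C4 carries the acetyl group, whose carbonyl carbon is C2, N7 carries a methyl group, and C9 is a bare methylene end. The alkene is `FC(F)(F)[CH:1]=[CH2:8]`. C1 carries the trifluoromethyl group and C8 is a bare methylene end.

Two bonds must form, and the ends can pair in two ways. C4 can join C1 while C9 joins C8, which bonds the two substituted carbons to each other, as in `C/[N+:7]([CH2-:9])=[CH:4]/[C:2](C)=O.FC(F)(F)[CH:1]=[CH2:8]>>C[N:7]1[CH2:9][CH2:8][C@H:1](C(F)(F)F)[C@H:4]1[C:2](C)=O`. Alternatively C4-C8 and C9-C1 form, and a methylene then keeps the substituted carbons apart, as in `C/[N+:7]([CH2-:9])=[CH:4]/[C:2](C)=O.FC(F)(F)[CH:1]=[CH2:8]>>C[N:7]1[CH2:9][C@H:1](C(F)(F)F)[CH2:8][C@H:4]1[C:2](C)=O`. In both pairings C1-C8 and C4-N7 drop to single bonds. Each pairing goes by two shapes, endo and exo, and that makes four paths: endo substituted carbons bonded, exo substituted carbons apart, exo substituted carbons bonded and endo substituted carbons apart. Every product is a five-membered ring holding the nitrogen.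

The forecaster reasoned that the acetyl group would pull charge out of C4 and leave the largest coefficient of the ylide's filled orbital on C9, but probably mistook the end, as that coefficient more likely lies on the enolate-like C4. It reasoned that the trifluoromethyl group would leave the largest coefficient of the alkene's empty orbital on C8. From those premises the forecaster judged that the best overlap would pair C9 with C8 and C4 with C1. The apart paths should then lie above the bonded ones. The forecaster expected exo to lie below endo in the bonded pairing, in the mistaken belief that endo would put the two groups on the same face of adjacent ring carbons; with the ylide as drawn, an endo approach, with the trifluoromethyl group under the nitrogen, puts them on opposite faces. The forecaster thought that endo would also lie above exo in the apart pairing. The forecaster judged that the pairing of the ends would count for more than the supposed endo penalty.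

Unless something else is named, an energy here is an electronic energy at ωB97M-V/def2-TZVP on geometries from B3LYP-D3(BJ)/def2-SVP in the gas phase, and a barrier is counted from the separated molecules. On the ordering of the four paths, the blind forecast that the barriers would rise in the order the exo substituted carbons bonded path, the endo substituted carbons bonded path, the exo substituted carbons apart path and the endo substituted carbons apart path does not hold: in rising order of the barrier in electronic energy above the separated molecules at ωB97M-V/def2-TZVP//B3LYP-D3(BJ)/def2-SVP in the gas phase: the endo substituted carbons bonded path, -0.2 kcal/mol, and the endo substituted carbons apart path, 0.1 kcal/mol, about the same; the exo substituted carbons apart path, 1.9 kcal/mol; the exo substituted carbons bonded path, 3.7 kcal/mol.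

Now the two endo paths side by side: the barrier in electronic energy above the separated molecules at ωB97M-V/def2-TZVP//B3LYP-D3(BJ)/def2-SVP in the gas phase of the endo substituted carbons apart path and that of the endo substituted carbons bonded path lie 0.3 kcal/mol apart, which counts as about the same. The endo substituted carbons bonded path and the endo substituted carbons apart path lie too close to name a winner. For the exo substituted carbons apart path, the barrier in electronic energy above the separated molecules at ωB97M-V/def2-TZVP//B3LYP-D3(BJ)/def2-SVP in the gas phase of the exo substituted carbons apart path lies 2.1 kcal/mol above that of the endo substituted carbons bonded path. For the exo substituted carbons bonded path, the barrier in electronic energy above the separated molecules at ωB97M-V/def2-TZVP//B3LYP-D3(BJ)/def2-SVP in the gas phase of the endo substituted carbons bonded path lies 3.9 kcal/mol below that of the exo substituted carbons bonded path. The series shows a range of 3.9 kcal/mol between the lowest and the highest value of the barrier in electronic energy above the separated molecules at ωB97M-V/def2-TZVP//B3LYP-D3(BJ)/def2-SVP in the gas phase in the series.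

What do the transition states look like? Bond orders are Wiberg bond orders in the IAO basis and charges are IAO charges, at B3LYP-D3(BJ)/def2-SVP. The transition state is early in all four paths. How far have the new bonds come? The two forming bonds have made 26% of their change in bond order on average at the transition state of the endo substituted carbons bonded path, and the two forming bonds have made 28% of their change in bond order on average at the transition state of the exo substituted carbons bonded path. With the ends paired the other way, the two forming bonds have made 26% of their change in bond order on average at the transition state of the exo substituted carbons apart path, and the two forming bonds have made 28% of their change in bond order on average at the transition state of the endo substituted carbons apart path.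

How evenly do the two new bonds share the change? In rising order of the synchronicity at the transition state: the endo substituted carbons bonded path, 0.75, and the exo substituted carbons bonded path, 0.80, about the same; the endo substituted carbons apart path, 0.94, and the exo substituted carbons apart path, 0.94, about the same. Bond by bond, C9-C1 and C4-C8 are about equally far along at the transition state of the exo substituted carbons apart path, and C9-C1 and C4-C8 are about equally far along at the transition state of the endo substituted carbons apart path.

For the alkene carbons, the calculation has C8 with a charge of -0.29 e at the transition state of the endo substituted carbons bonded path and C1 with a charge of -0.22 e. With the ends paired the other way, the computed values are C8 with a charge of -0.27 e at the transition state of the endo substituted carbons apart path and C1 with a charge of -0.24 e.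

Last come the products. The calculation has a reaction energy on the endo substituted carbons bonded path of -59.3 kcal/mol in electronic energy between the separate, relaxed molecules of the two sides at ωB97M-V/def2-TZVP//B3LYP-D3(BJ)/def2-SVP in the gas phase. Beside it stands a reaction energy on the exo substituted carbons apart path of -58.4 kcal/mol in electronic energy between the separate, relaxed molecules of the two sides at ωB97M-V/def2-TZVP//B3LYP-D3(BJ)/def2-SVP in the gas phase. Then comes a reaction energy on the exo substituted carbons bonded path of -57.8 kcal/mol in electronic energy between the separate, relaxed molecules of the two sides at ωB97M-V/def2-TZVP//B3LYP-D3(BJ)/def2-SVP in the gas phase. The fourth product comes with a reaction energy on the endo substituted carbons apart path of -59.1 kcal/mol in electronic energy between the separate, relaxed molecules of the two sides at ωB97M-V/def2-TZVP//B3LYP-D3(BJ)/def2-SVP in the gas phase.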